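In `O=[C:4]=[CH:6]Cl.CC(C)[C:2](C)=[C:8]=O>>CC(C)[C@@:2]1(C)[C:4](=O)[C@H:6](Cl)[C:8]1=O` two bonds have to be made, C6-C8 and C4-C2, and no bond has to break outright: C6-C4 and C2-C8 each drop to a single bond. One partner, `O=[C:4]=[CH:6]Cl`, is a ketene in which C4 is the carbonyl carbon and C6 carries a hydrogen and a chlorine. The other, `CC(C)[C:2](C)=[C:8]=O`, is also a ketene; C8 is its carbonyl carbon, and C2 carries a methyl and an isopropyl group. Read against these two molecules, each new bond joins the carbonyl carbon of one ketene to the substituted carbon of the other: C8 meets C6, and C4 meets C2. The product, `CC(C)[C@@:2]1(C)[C:4](=O)[C@H:6](Cl)[C:8]1=O`, contains a four-membered ring of carbon atoms, running from C2 to C4, C6, C8 and back to C2. C4 and C8 stand opposite each other across that ring, as do C2 and C6, so the two carbonyl groups are separated by the substituted carbons. Both carbon-oxygen double bonds of the ketenes survive into the product as drawn, one on C4 and one on C8. C2 is quaternary in the product, with the methyl group, the isopropyl group, C4 and C8 as its neighbours, while C6 has its hydrogen, its chlorine, C4 and C8. The drawing fixes the configuration at C2 and at C6, the two stereocentres of the ring. Neither reactant as drawn has a ring or a stereocentre. Every bond that changes therefore lies among C2, C4, C6 and C8, and the chlorine, the methyl group, the isopropyl group and both oxygens stay bonded as they were.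

Energies are electronic, at B3LYP-D3(BJ)/def2-SVP; the barrier is counted from the complex of the two partners; each number in a solvent rests on single points at the gas-phase geometries and is set against the gas phase; 0.5 kcal/mol or less counts as about the same. For this step the calculation gives a barrier of 24.4 kcal/mol in the gas phase. Acetonitrile lowers the barrier by 4.4 kcal/mol in the conductor-like model and lowers it by 4.3 kcal/mol in SMD. Toluene lowers the barrier by 2.3 kcal/mol in the conductor-like model and lowers it by 1.9 kcal/mol in SMD. Of the two solvents in the conductor-like model, acetonitrile gives the lower barrier, by 2.1 kcal/mol. The charges are IAO charges. The labelled atoms are C2, C4, C6 and C8, the ring carbons of the product as drawn; at them C6-C8 and C4-C2 form, and C6-C4 and C2-C8 drop to single bonds. Signs aside, the labelled atoms bear 0.20 e less charge at the transition state than at the reactant end of the path. Take 100 steps computed alike whose labelled atoms bear over 0.10 e less charge, signs aside, at the transition state: acetonitrile in the conductor-like model lowers the barrier in 31 of them, leaves it about the same in 35 and raises it in 34; this step is among the 31 with the lower barrier; in SMD acetonitrile lowers this step's barrier.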